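`CC/[N:7]=[CH:8]/[C:3]1=[C:2]([CH3:5])CCCC1>>CC[NH:7]/[CH:8]=[C:3]1/CCCC[C:2]1=[CH2:5]`

`c1cc(/[N:7]=[CH:8]/[C:3]2=[C:2]([CH3:5])CCCC2)co1>>c1cc([NH:7]/[CH:8]=[C:3]2/CCCC[C:2]2=[CH2:5])co1`

The two reactions drawn here belong to one class: read from left to right, each is a [1,5] sigmatropic shift of hydrogen from a methyl group, cis to the imine carbon and facing the lone pair of nitrogen, to the nitrogen of a 1-azadiene, giving a dienamine.

The single change between the two structures is the group on N7: an ethyl group in the ethyl member, a 3-furyl ring in the 3-furyl member. The ethyl group is joined to N7 through its methylene carbon. The 3-furyl ring has five members, one of them oxygen, and it is joined to N7 through a ring carbon that has no bond to that oxygen. The rest of the drawing is shared. Each reactant holds a six-membered carbon ring with a double bond between C2 and C3. C2 carries the methyl carbon C5, C3 carries the imine carbon C8, and C8 is double-bonded to N7. In both members H5-C5 breaks and H5-N7 forms. C5-C2 rises to a double bond and C3-C8 rises to a double bond, while C2-C3 drops to a single bond and C8-N7 drops to a single bond. The changed group therefore sits directly on a reacting atom: N7 gains the N-H bond. In each product the six-membered ring carries two double bonds outside the ring, C2 to the methylene end C5 and C3 to C8, and N7 bears the former H5, C8 and its group.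

The level and the medium stay the same throughout: B3LYP-D3(BJ)/def2-SVP, in the gas phase; no lower barrier is named where the two lie within 1.0 kcal/mol; both kinds of energy are computed on one set of geometries, optimised at B3LYP-D3(BJ)/def2-SVP, with the harmonic frequencies from there; the zero of both barriers is the reactant at its lowest located minimum; for the free energies every molecule counts as an ideal gas at 1 atm and 298.15 K.

The barriers in electronic energy are 26.5 kcal/mol for the ethyl member and 27.7 kcal/mol for the 3-furyl member; the gap is 1.2 kcal/mol, and the lower barrier is the ethyl member's.

In free energy the barrier is 24.7 kcal/mol for the ethyl member and 26.3 kcal/mol for the 3-furyl member, a gap of 1.6 kcal/mol with the ethyl member as the lower.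

The barriers move by -1.8 kcal/mol for the ethyl member and by -1.4 kcal/mol for the 3-furyl member between electronic energy and free energy; the 3-furyl member's barrier less the ethyl member's makes a gap of +1.2 kcal/mol before the change and of +1.6 kcal/mol after, a move of 0.4 kcal/mol.

With 163 pairs of 135 reactions of this class counted, barriers move by 1.9 kcal/mol in the median, gaps by 0.3 kcal/mol, each taken without its sign; in eight of ten pairs the gap moves by 0.7 kcal/mol at most; taken over the 91 pairs whose gap is called in electronic energy: the same order in free energy in 83, the other order in none, too close to call in 8; this pair is one of those counted.

When a further pair of the class is taken up, take the gap in electronic energy as the estimate of the gap in free energy, usually to within 0.7 kcal/mol; against a gap's 0.3 kcal/mol, a barrier's own median move is 1.9 kcal/mol: twice as much or more; these numbers are on the change of the kind of energy alone, not on how true the harmonic treatment is.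

Worked on this pair: a move of 0.4 kcal/mol, within the allowance of 0.7 kcal/mol; the order of the two holds, with the ethyl member the lower in electronic energy as in free energy.

How often such an estimate holds was counted on some computed cases of the class; for further cases it may hold less often.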